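Reading the drawing `CO[C:1](=[CH2:8])[CH-:6][N+:7](c1ccc(Cl)cc1)=[CH2:9]>>CO[C:1]1=[CH:6][N:7](c2ccc(Cl)cc2)[CH2:9][CH2:8]1` from the left, a methoxy group sits on C1, and C1 also carries the methylene end C8 through a double bond. Next to C1 stands C6, a carbon with one hydrogen and the formal minus charge. C6 is joined to N7, which has the formal plus charge, a chlorophenyl ring with its chlorine para, and a double bond to the second methylene end, C9. So the two methylene ends sit at the two ends of a chain of five atoms: C8, C1, C6, N7, C9.

As drawn, from left to right, this step is a 1,5-electrocyclisation of a C-vinyl azomethine ylide.

On the right-hand side one bond forms, C9-C8, and the chain becomes a ring. The product is a five-membered ring with one nitrogen and no formal charges. In the drawing, C6-C1 rises to a double bond. N7-C9 drops to a single bond, and C1-C8 drops to a single bond. The methoxy group stays on C1 and the chlorophenyl ring stays on N7.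

Anyone planning around this step wants a few things answered. How high is the climb to the saddle point? From which point is that climb counted? How far does the number move when the energy is worked out by other methods on the same geometries? And where does the step end up?

Energies are given in electronic energy at ωB97M-V/def2-TZVP//B3LYP-D3(BJ)/def2-SVP in the gas phase and a barrier is counted from the reactant at its lowest located minimum, unless something else is named. Closing C9-C8 costs a barrier of 9.2 kcal/mol in electronic energy above the reactant at its lowest located minimum at ωB97M-V/def2-TZVP//B3LYP-D3(BJ)/def2-SVP in the gas phase.

Now the same saddle point with a second starting point, the minimum at the reactant end of the path. Counted from there, the calculation has a barrier of 7.3 kcal/mol in electronic energy above the minimum at the reactant end of the path at ωB97M-V/def2-TZVP//B3LYP-D3(BJ)/def2-SVP in the gas phase.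

Next comes the method, with the geometries left as they are. On the geometries optimised at B3LYP-D3(BJ)/def2-SVP, the saddle point's and those of the minima on both sides, the barrier in electronic energy above the reactant at its lowest located minimum in the gas phase comes to 10.2 kcal/mol at B3LYP-D3(BJ)/def2-SVP, 9.5 kcal/mol at PBE0-D3(BJ)/def2-SVP, 9.9 kcal/mol at ωB97X-D/def2-SVP and 9.2 kcal/mol at ωB97M-V/def2-TZVP. Set against the level that produced the geometries, in electronic energy in the gas phase, the change from B3LYP-D3(BJ)/def2-SVP to PBE0-D3(BJ)/def2-SVP//B3LYP-D3(BJ)/def2-SVP moves the barrier, counted from the reactant at its lowest located minimum, by 0.7 kcal/mol: the two values count as about the same. Likewise, in electronic energy in the gas phase, the change from B3LYP-D3(BJ)/def2-SVP to ωB97X-D/def2-SVP//B3LYP-D3(BJ)/def2-SVP moves the barrier, counted from the reactant at its lowest located minimum, by 0.3 kcal/mol: the two values count as about the same.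

That leaves the end of the step, the finished ring. The step shows a -49.4 kcal/mol reaction energy in electronic energy between the minima at the two ends of the path at ωB97M-V/def2-TZVP//B3LYP-D3(BJ)/def2-SVP in the gas phase. The geometry level shows a -45.6 kcal/mol reaction energy in electronic energy between the minima at the two ends of the path at B3LYP-D3(BJ)/def2-SVP in the gas phase.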